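Note to self: start with the groups at the reacting atoms of `FC(F)(F)[C:4]([CH:2]=[C:5]=[O:9])=[O:7].C[C:8](CC(F)(F)F)=[O:3]>>C[C@:8]1(CC(F)(F)F)[O:7][C:4](C(F)(F)F)=[CH:2][C:5](=[O:9])[O:3]1`. C4 carries a trifluoromethyl group and is the carbonyl carbon of O7; its other neighbour, C2, carries one hydrogen. C8, the carbonyl carbon of O3, carries a methyl group and a methylene that ends in a trifluoromethyl group.

The step drawn here, read from left to right, is a [4+2] cycloaddition of an alpha-oxoketene with a carbonyl compound to a 1,3-dioxin-4-one.

On the left stand two molecules. `[O:9]=[C:5]=[CH:2][C:4](=[O:7])C(F)(F)F` is the alpha-oxoketene: the ketone carbonyl of C4 and O7 is joined through C2 to the ketene end, where C5 is double-bonded to both C2 and O9. `C[C:8](=[O:3])CC(F)(F)F` is an open-chain ketone with the single carbonyl of C8 and O3. On the right stands one molecule, `C[C@@]1(CC(F)(F)F)OC(=O)C=C(C(F)(F)F)O1`, built on a six-membered ring with two oxygens in it.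

The ring runs C8, O7, C4, C2, C5, O3 and back to C8. Two new bonds close it: O7-C8 forms, and C5-O3 forms. C8 now carries both ring oxygens along with its methyl group and its side chain, and the drawing gives it a defined configuration. C5 is now the carbonyl carbon of a cyclic ester, bonded to O3, C2 and O9. No bond between two atoms is lost outright. C8-O3 drops to a single bond, O7-C4 drops to a single bond, and C2-C5 drops to a single bond, while C4-C2 rises to a double bond.

Electronic energies in the gas phase are used throughout; the geometries come from B3LYP-D3(BJ)/def2-SVP and stay the same at both levels; a reaction energy is the difference between the separate, relaxed molecules of the two sides. For this step the calculation gives a reaction energy of -22.1 kcal/mol at B3LYP/def2-SVP and of -29.2 kcal/mol at B3LYP-D3(BJ)/def2-SVP: a shift of -7.1 kcal/mol. In this class, with 473 steps counted, the same change of level shifts the reaction energy by -6.1 kcal/mol in the median, by -7.6 kcal/mol to -4.3 kcal/mol in eight of ten; among those counted, this step lies inside that span. As to a further step of the class, its reaction energy at B3LYP/def2-SVP less 6.1 kcal/mol stands for the one at B3LYP-D3(BJ)/def2-SVP, usually to within 1.8 kcal/mol, that span's farthest reach from its median; the margin tells how well the one level can stand in for the other in this class, not how accurate either is. On this step: -22.1 kcal/mol less 6.1 kcal/mol gives -28.2 kcal/mol; at B3LYP-D3(BJ)/def2-SVP the calculation gives -29.2 kcal/mol; the difference, 1.0 kcal/mol, is inside the margin.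

How often such an estimate holds was counted on some computed cases of the class; for further cases it may hold less often.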